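Start with me at the reactant end, where the two molecules are still intact. One is `COC(=O)C[N+:4](=[CH2:3])[O-:7]`. Look at its reacting atoms: the methylene carbon C3 is drawn with a double bond to N4, N4 carries a formal positive charge, and O7 on N4 carries the formal negative charge. The other molecule is `N#CC[CH:5]=[CH2:2]`, with a terminal methylene carbon C2 drawn double-bonded to C5, and C5 holds the side chain that ends in the cyano group.

Now look at the product, `COC(=O)C[N:4]1[CH2:3][CH2:2][C@H:5](CC#N)[O:7]1`. What has to happen to get there? Two bonds form: C3-C2 is a new bond, and O7-C5 is a new bond. C3-N4 drops to a single bond, and C2-C5 drops to a single bond. The formal charges on N4 and O7 are gone. Count the ring drawn in the product: C3, C2, C5, O7 and N4, five atoms. At the transition state the reacting atoms likewise form a ring of five atoms, and the arrangement is exo.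

That leaves you with questions the drawings alone do not settle. Does the path run through an intermediate? Where on the path does the transition state lie? How long are the two new bonds there, and how high does the energy stand?

Two conventions, so that you can read what comes. On the electronic side, charges are IAO charges and bond orders are Wiberg bond orders in the IAO basis. On the energy side, the level is B3LYP-D3(BJ)/def2-SVP in the gas phase and the energies are given in electronic energy, unless something else is named; a barrier is counted from the complex of the two partners.

Take the shape of the path as your opening question: the path runs in one stage. And where is the top? In the calculation, the transition state lies at 50% of the stretch of the path in which the bonds change.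

Go to that place and look at the two gaps, from C3 to C2 and from O7 to C5. 50% into the stretch of the path in which the bonds change, the electronic energy at B3LYP-D3(BJ)/def2-SVP in the gas phase stands at 10.6 kcal/mol above the complex of the two partners; C3-C2 is 2.17 Å long (bond order 0.39), O7-C5 is 2.16 Å long (0.31). How does that count as a position? Judged by how far the bond changes have come, the transition state is early.

You may ask at which place each new bond is midway through its own change. For the carbon-carbon contact, C3-C2 reaches half of its change at 56% of the stretch of the path in which the bonds change. For the oxygen-carbon contact, O7-C5 reaches half of its change at 62% of that stretch.

What is the climb, then? The path's own value is a barrier in electronic energy above the complex of the two partners at B3LYP-D3(BJ)/def2-SVP in the gas phase that comes to 10.6 kcal/mol. On the same geometries, the second method gives a barrier in electronic energy above the complex of the two partners at ωB97M-V/def2-TZVP//B3LYP-D3(BJ)/def2-SVP in the gas phase that comes to 13.5 kcal/mol.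

Now walk on to the product end and look at the same two contacts once again, now as members of a closed ring. 100% into the stretch of the path in which the bonds change, the electronic energy at B3LYP-D3(BJ)/def2-SVP in the gas phase stands at 22.3 kcal/mol below the complex of the two partners; C3-C2 is 1.57 Å long (bond order 0.96), O7-C5 is 1.58 Å long (0.86).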